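`CCC/[CH:2]=[CH:1]/[CH2:9][SiH2:3]C>>CCC[C@@H:2]([CH:1]=[CH2:9])[SiH2:3]C`

`C[SiH2:3][CH2:9]/[CH:1]=[CH:2]/c1ccc(F)cc1>>C[SiH2:3][C@H:2](c1ccc(F)cc1)[CH:1]=[CH2:9]`

As drawn, from left to right, either reaction is a 1,3-silyl shift of an allylsilane.

The single change between the two structures is the group on C2: the propyl member carries a propyl group there, the 4-fluorophenyl member a 4-fluorophenyl group. Each reactant contains a three-carbon allyl unit, C9, C1 and C2, with a double bond between C1 and C2. C9 is a methylene carbon bonded to Si3, and Si3 bears one methyl group and two hydrogens. In both reactions the silicon atom passes from one end of the allyl unit to the other: the Si3-C2 bond forms and the Si3-C9 bond breaks in the same step. C1-C2 drops to a single bond, and C9-C1 rises to a double bond. The changed group sits directly on a reacting atom, C2, the carbon that gains the bond to silicon. Each product is an isomer of its reactant. In it, C2 carries Si3, one hydrogen, the changed group and C1, and is a stereocentre drawn with one configuration, while C1 and C9 make up a terminal vinyl group.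

Either member's barrier starts from the reactant at its lowest located minimum; the geometries come from the gas phase for both media; every barrier below is an electronic energy at B3LYP-D3(BJ)/def2-SVP; two barriers that lie 1.0 kcal/mol or less apart count as too close to call. In the gas phase the calculation gives 52.5 kcal/mol for the propyl member and 47.9 kcal/mol for the 4-fluorophenyl member, a gap of 4.6 kcal/mol with the 4-fluorophenyl member as the lower. The barriers in a conductor-like polarizable continuum model of acetonitrile are 51.6 kcal/mol for the propyl member and 46.8 kcal/mol for the 4-fluorophenyl member: the 4-fluorophenyl member has the lower one, by 4.8 kcal/mol. With the change of medium the propyl member's barrier moves by -0.9 kcal/mol and the 4-fluorophenyl member's by -1.1 kcal/mol; the 4-fluorophenyl member's barrier less the propyl member's makes a gap of -4.6 kcal/mol before the change and of -4.8 kcal/mol after, a move of 0.2 kcal/mol. For the 245 pairs counted in this class, which 186 reactions make up, the sizes of the moves have these medians: 1.1 kcal/mol for a barrier, 0.3 kcal/mol for a gap; for eight of ten gaps the move is 0.9 kcal/mol or less; 158 of the pairs have a gap that is called in the gas phase: in the conductor-like model of acetonitrile the order is kept in 152 of these, turned round in none and too close to call in 6; this pair is one of those counted. Should a further pair of this class come up, the gap in the conductor-like model of acetonitrile is estimated as the gap in the gas phase, plus or minus 0.9 kcal/mol in eight cases of ten; against a gap's 0.3 kcal/mol, a barrier's own median move is 1.1 kcal/mol: twice as much or more; the 0.9 kcal/mol comes from the spread of the gaps' moves and holds nothing of the error of the continuum model. This pair's own move of the gap, 0.2 kcal/mol, lies within the 0.9 kcal/mol of eight in ten; the pair's order holds: the 4-fluorophenyl member has the lower barrier in the gas phase and in the conductor-like model of acetonitrile.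

How often such an estimate holds was counted on some computed cases of the class; for further cases it may hold less often.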